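`Fc1cccc([C:6]([CH:4]=[C:2]=[O:8])=[O:10])c1.CO[C:9]#[CH:5]>>CO[c:9]1[o:10][c:6](-c2cccc(F)c2)[cH:4][c:2](=[O:8])[cH:5]1`

`Fc1cccc([C:6]([CH:4]=[C:2]=[O:8])=[O:10])c1.C[C:9]#[CH:5]>>C[c:9]1[o:10][c:6](-c2cccc(F)c2)[cH:4][c:2](=[O:8])[cH:5]1`

One class holds both reactions shown: taken from left to right as drawn, either one is a [4+2] cycloaddition of an alpha-oxoketene with an alkyne to a 4H-pyran-4-one.

One group separates the two reactions: C9 carries a methoxy group in the methoxy member and a methyl group in the methyl member. The left-hand side of each member is two molecules. One of them is shared by both members: a fluorophenyl ring sits on the ketone carbon C6, whose oxygen is O10; C6 is joined to C4, and C4 is double-bonded to the ketene carbon C2, which carries O8. The other molecule is the terminal alkyne, with the triple bond C9-C5 and a hydrogen on C5. The right-hand side of each member is one molecule with a six-membered ring. Its ring atoms run O10, C9, C5, C2, C4, C6.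

Two new bonds appear on the right: O10-C9 forms and C2-C5 forms. No pair of atoms bonded on the left is parted on the right; what is gone is one bond from each of several multiple links. O10-C6 drops to a single bond, and C4-C2 drops to a single bond. C9-C5 is a triple bond on the left and a double bond on the right. C6-C4 rises to a double bond.

The changed group sits directly on an atom whose bonds change. On the left it is bonded to the alkyne carbon C9, the one with no hydrogen. On the right it is bonded to that same C9, now a ring carbon between O10 and C5, and so it stands on one end of the new O10-C9 bond.

Which member has the lower, that is the more negative, reaction energy is said only for differences above 1.0 kcal/mol; the reaction energies compared come from the single level B3LYP-D3(BJ)/def2-SVP, for the gas phase; neither kind of energy has structures of its own: structures and harmonic frequencies are those of B3LYP-D3(BJ)/def2-SVP; either member's reaction energy is a difference between the separate, relaxed molecules of the two sides: right-hand side less left-hand side; each free energy is that of ideal gases at 1 atm and 298.15 K; where two molecules become one, the free motion of two is traded for vibration in one, and the entropy so lost puts the reaction energy in free energy above the electronic one.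

The reaction energies in electronic energy are -75.9 kcal/mol (the methoxy member) and -63.8 kcal/mol (the methyl member): a difference of 12.1 kcal/mol, and the methoxy member lies lower.

For the reaction energy in free energy the calculation returns -56.3 kcal/mol for the methoxy member and -46.1 kcal/mol for the methyl member; the methoxy member's reaction energy is the lower of the two, by 10.2 kcal/mol.

Run the methyl member's reaction forwards and the methoxy member's backwards, on paper: the energy of that exchange is the methyl member's reaction energy less the methoxy member's.

Between electronic energy and free energy the shifts in reaction energy are +19.6 kcal/mol for the methoxy member, +17.7 kcal/mol for the methyl member; the difference reads +12.1 kcal/mol in electronic energy and +10.2 kcal/mol in free energy and so changes by 1.9 kcal/mol.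

From 229 reactions of this class 333 pairs were formed and counted: 0.5 kcal/mol is the median size of a difference's change, 18.8 kcal/mol that of a reaction energy's shift; in eight pairs out of ten the change is 1.1 kcal/mol or less; for the 217 pairs that can be ranked in electronic energy, the ranking in free energy is the same in 201, reversed in none and too close to call in 16; this pair was itself counted.

If the pair is a new one of this class, the difference in free energy can be put equal to the one in electronic energy, a rule that is off by 1.1 kcal/mol or less eight times out of ten; the lower member stays the lower in 201 of 217 pairs that can be ranked; the 0.5 kcal/mol of a difference compares with 18.8 kcal/mol for a reaction energy on its own: at least double; the accuracy of the harmonic treatment is not what these counts test.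

Held against that rule, this pair's difference changes by 1.9 kcal/mol, outside the rule's 1.1 kcal/mol; and the methoxy member keeps the lower reaction energy from electronic energy to free energy.

How often such an estimate holds was counted on some computed cases of the class; for further cases it may hold less often.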